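`CC[N+:3](=[CH2:5])[O-:6].NC(=O)[CH:9]=[CH2:7]>>CC[N:3]1[CH2:5][C@@H:9](C(N)=O)[CH2:7][O:6]1`

`C=CC[N+:3](=[CH2:5])[O-:6].NC(=O)[CH:9]=[CH2:7]>>C=CC[N:3]1[CH2:5][C@H:9](C(N)=O)[CH2:7][O:6]1`

The pair shown is made of two reactions of a single class: from left to right as drawn, a 1,3-dipolar cycloaddition of a nitrone to an alkene each time.

In both the ethyl member and the allyl member, the alkene on the left-hand side is the same molecule: the methylene carbon C7 is doubly bonded to C9, and C9 carries the carbamoyl group. The second molecule on the left-hand side is in each case a nitrone, whose methylene carbon C5 is doubly bonded to N3. N3 bears a formal positive charge and a single bond to O6, which bears a formal negative charge. The right-hand side of each reaction holds one neutral molecule with a saturated five-membered ring, running from N3 through C5, C9, C7 and O6 and back to N3. New on that side are the bonds C5-C9 and O6-C7. C5-N3 and C9-C7 each drops to a single bond, and the two formal charges are gone. The one group changed is the substituent on N3: an ethyl group in the ethyl member, an allyl group in the allyl member. On both sides of each reaction, this group is bonded directly to N3, an atom whose bond to C5 changes. The carbon-carbon double bond of the allyl group is separated from N3 by the group's methylene carbon.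

Right-hand side less left-hand side, taken between the separate, relaxed molecules of the two sides: that is either member's reaction energy; only the kind of energy changes; level and medium stay B3LYP-D3(BJ)/def2-SVP and the gas phase; which member has the lower, that is the more negative, reaction energy is said only for differences above 1.0 kcal/mol; the same structures, optimised at B3LYP-D3(BJ)/def2-SVP, are used for both kinds of energy, and the harmonic frequencies come from that level; each free energy is that of ideal gases at 1 atm and 298.15 K; where two molecules become one, the free motion of two is traded for vibration in one, and the entropy so lost puts the reaction energy in free energy above the electronic one.

In electronic energy, -31.5 kcal/mol is computed as the reaction energy of the ethyl member, -33.2 kcal/mol as that of the allyl member; the two differ by 1.7 kcal/mol, with the allyl member the lower.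

In free energy the reaction energy of the ethyl member is -13.4 kcal/mol and that of the allyl member -14.8 kcal/mol, so that the allyl member lies 1.4 kcal/mol lower.

Run the allyl member's reaction forwards and the ethyl member's backwards, on paper: the energy of that exchange is the allyl member's reaction energy less the ethyl member's.

On going from electronic energy to free energy the reaction energy of the ethyl member shifts by +18.1 kcal/mol, the one of the allyl member by +18.4 kcal/mol; the difference was -1.7 kcal/mol and becomes -1.4 kcal/mol: a change of 0.3 kcal/mol.

The count for this class covers 286 pairs built from 353 reactions: a pair's difference changes by a median of 0.5 kcal/mol, against 17.5 kcal/mol for a reaction energy alone, both as sizes; in eight pairs out of ten the change is 1.0 kcal/mol or less; 195 pairs can be ranked in electronic energy, and in free energy the ranking is unchanged in 174, reversed in none and lost, as too close, in 21; this pair was itself counted.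

If a further pair from the class is to be judged, the difference in electronic energy is kept as the estimate in free energy, with 1.0 kcal/mol either way covering eight cases out of ten; the ranking is kept in 174 of 195 ranked pairs; the 0.5 kcal/mol of a difference compares with 17.5 kcal/mol for a reaction energy on its own: at least double; what is measured is the change of the kind of energy, not the error of the harmonic treatment.

In this pair the difference changes by 0.3 kcal/mol, within the rule's 1.0 kcal/mol; and the allyl member keeps the lower reaction energy from electronic energy to free energy.

How often such an estimate holds was counted on some computed cases of the class; for further cases it may hold less often.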